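In `CN(C)C(=O)[C:6]1=[CH:1][CH:8]=[CH:12][CH2:5][CH2:3]1.Cl[C:11]#[CH:4]>>CN(C)C(=O)[c:6]1[cH:1][cH:8][cH:12][cH:5][cH:3]1.Cl[CH:11]=[CH2:4]`, a dimethylamide group sits on C6, the ring carbon bonded to the methylene carbon C3, while the alkyne carries a chlorine on C11 and a hydrogen on C4. The step drawn here, read from left to right, is a transfer of two hydrogens from a cyclohexadiene to an alkyne, drawn as one step. The cyclohexadiene `CN(C)C(=O)[C:6]1=[CH:1][CH:8]=[CH:12][CH2:5][CH2:3]1` is a ring of six carbon atoms. Its double bonds are C6-C1 and C8-C12, joined through the single bond C1-C8, and the two methylene carbons C5 and C3 stand side by side in the remaining stretch of the ring, with C5 bonded to C12 and C3 bonded to C6. Each of these methylene carbons bears two hydrogens, and one of each pair reacts: H5 on C5 and H3 on C3. The alkyne `[CH:4]#[C:11]Cl` offers the triple bond C4-C11 as the receiving site for both. Two bonds break, C5-H5 and C3-H3, and two bonds form, H5-C4 and H3-C11, so that each ring carbon gives its hydrogen to one alkyne carbon. The C4-C11 bond drops from a triple to a double bond. New in `CN(C)C(=O)[c:6]1[cH:1][cH:8][cH:12][cH:5][cH:3]1` is the benzene ring, which carries the dimethylamide group on C6 and one hydrogen on each of C5 and C3. New in `[CH2:4]=[CH:11]Cl` are the two added hydrogens: C11 now bears chlorine and the former H3, and C4 bears the former H5 beside its original hydrogen. B3LYP-D3(BJ)/def2-SVP for energies, geometries and harmonic frequencies alike, ideal gases at 298.15 K and 1 atm each; in this class two molecules meet at the saddle point, and barriers count from the separated molecules. A free energy of activation holds more than the electronic barrier: the changes in zero-point energy and thermal enthalpy, and the entropy change times minus the temperature. A correction of +7.6 kcal/mol leads from this step's barrier of 20.7 kcal/mol in electronic energy to 28.3 kcal/mol in free energy. By itself the entropy term is +11.0 kcal/mol: two molecules that moved freely are one unit at the saddle point, and that motion is now vibration. In the 46 steps counted for this class the median correction is +7.6 kcal/mol, four in five from +7.1 kcal/mol to +9.1 kcal/mol; this step's correction lies inside that range. To estimate a further step of this class, add 7.6 kcal/mol to its electronic barrier and expect to be within 1.5 kcal/mol, as for at least four in five counted steps. On this step the rule predicts 28.3 kcal/mol, the calculation finds 28.3 kcal/mol, 0.0 kcal/mol away, inside the margin. B3LYP-D3(BJ)/def2-SVP puts this step's electronic barrier too low: on the same geometries ωB97M-V/def2-TZVP gives 31.8 kcal/mol.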